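`F[C:1]1=[CH:5][C@H:6]2O[C@@H:3]1[CH:4]=[CH:7]2>>F[C:1]#[CH:5].o1[cH:6][cH:7][cH:4][cH:3]1`

`CC(=O)N(C)[C:1]1=[CH:5][C@H:6]2O[C@@H:3]1[CH:4]=[CH:7]2>>CC(=O)N(C)[C:1]#[CH:5].o1[cH:6][cH:7][cH:4][cH:3]1`

Each of the two reactions drawn here, read from left to right, is a retro-Diels-Alder loss of an alkyne from a 7-oxanorbornadiene to a furan.

The core and the bond changes are the same in both reactions. Six carbons, C1, C5, C6, C7, C4 and C3, make up a ring, an oxygen bridges C3 and C6, and double bonds join C1 to C5 and C4 to C7. Two bonds break, C6-C5 and C3-C1, and no bond forms between atoms that were apart. The carbons C1 and C5 leave as an alkyne, with C1-C5 drawn as a triple bond. The other four carbons stay on the oxygen as a five-membered ring, the furan, which is the same product in both reactions. In that ring C6-C7 rises to a double bond, C4-C3 rises to a double bond, and C7-C4 drops to a single bond.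

One group is changed, and it sits on C1. The fluoro member has a fluorine there; the acetyl(methyl)amino member has a nitrogen carrying a methyl and an acetyl group. C1 is one end of the breaking bond C3-C1, which places the group directly on a reacting atom. The group stays on C1 and ends up on the alkyne, whose other carbon, C5, bears a hydrogen.

The zero of both barriers is the reactant at its lowest located minimum; both kinds of energy rest on the geometries computed at B3LYP-D3(BJ)/def2-SVP, and the harmonic frequencies are computed there too; every barrier below is computed at B3LYP-D3(BJ)/def2-SVP in the gas phase; no lower barrier is named where the two lie within 1.0 kcal/mol; for the free energies every molecule counts as an ideal gas at 1 atm and 298.15 K.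

In electronic energy, the fluoro member has a barrier of 43.5 kcal/mol and the acetyl(methyl)amino member one of 37.6 kcal/mol; the acetyl(methyl)amino member's is the lower by 5.9 kcal/mol.

For the fluoro member the barrier in free energy is 39.8 kcal/mol, for the acetyl(methyl)amino member it is 33.6 kcal/mol: the acetyl(methyl)amino member has the lower barrier, by 6.2 kcal/mol.

The change from electronic energy to free energy moves the fluoro member's barrier by -3.7 kcal/mol and the acetyl(methyl)amino member's by -4.0 kcal/mol; with its sign, as the acetyl(methyl)amino member's barrier less the fluoro member's, the gap reads -5.9 kcal/mol and then -6.2 kcal/mol: a move of 0.3 kcal/mol.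

With 202 pairs of 157 reactions of this class counted, the sizes of the moves have these medians: 3.7 kcal/mol for a barrier, 0.2 kcal/mol for a gap; for eight of ten gaps the move is 0.5 kcal/mol or less; the order that is called in electronic energy, in 95 pairs, stands in free energy in 82, is turned round in none and is too close to call in 13; this pair is one of those counted.

Turning to a further pair of the class, the gap in free energy is estimated as the gap in electronic energy, plus or minus 0.5 kcal/mol in eight cases of ten; against a gap's 0.2 kcal/mol, a barrier's own median move is 3.7 kcal/mol: twice as much or more; none of these numbers says how accurate the harmonic treatment is.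

Worked on this pair: a move of 0.3 kcal/mol, within the allowance of 0.5 kcal/mol; the order of the two holds, with the acetyl(methyl)amino member the lower in electronic energy as in free energy.

How often such an estimate holds was counted on some computed cases of the class; for further cases it may hold less often.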